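What can be read off the drawings before any energy is asked for? In `Br[C:7]#[N+:3][O-:8]` the carbon C7 bears a bromine and is joined to N3, which bears O8 with its formal negative charge. In `CC/[CH:9]=[CH:6]\C` the alkene carbon C6 bears a methyl group and C9 an ethyl group, both on the same side of the double bond. The product `CC[C@H:9]1[O:8][N:3]=[C:7](Br)[C@H:6]1C` holds a ring of five atoms. To get there, C7-C6 forms and O8-C9 forms in the same step, while C6-C9 drops to a single bond and C7-N3 drops to a double bond.

How high would one place the climb from these drawings alone? The forecaster reasoned that substituents on both alkene carbons should hamper the approach of the partner. It thought that the alkyl groups could help the orbital interaction and give back some of that penalty. The bromine was expected to change the barrier only slightly. For the reaction energy, the forecaster argued that trading pi bonds for two sigma bonds should release much energy, and it expected the neighbouring methyl and ethyl groups and the bromine to take a little of that away.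

Before a number can mean anything, its convention has to be known: the level is ωB97M-V/def2-TZVP//B3LYP-D3(BJ)/def2-SVP in the gas phase and the energies are given in electronic energy, unless something else is named; a barrier is counted from the separated molecules. With that fixed, the saddle point stands at a barrier of 10.0 kcal/mol in electronic energy above the separated molecules at ωB97M-V/def2-TZVP//B3LYP-D3(BJ)/def2-SVP in the gas phase. On the height of this climb, the blind forecast of 17.0 kcal/mol for the barrier in electronic energy above the separated molecules at ωB97M-V/def2-TZVP//B3LYP-D3(BJ)/def2-SVP in the gas phase lies 7.0 kcal/mol over the calculated value. The blind forecast of -38.0 kcal/mol for the reaction energy in electronic energy between the separate, relaxed molecules of the two sides at ωB97M-V/def2-TZVP//B3LYP-D3(BJ)/def2-SVP in the gas phase lies 22.3 kcal/mol over the calculated value.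

Is this the only number that may be called the barrier? Step by step, going from electronic energy to electronic energy with zero-point energy at B3LYP-D3(BJ)/def2-SVP in the gas phase moves the barrier, counted from the separated molecules, by 0.5 kcal/mol, which counts as about the same. Next, going from electronic energy to enthalpy at B3LYP-D3(BJ)/def2-SVP in the gas phase moves the barrier, counted from the separated molecules, by 0.3 kcal/mol, which counts as about the same.

The free energy of activation is the difference in free energy between the transition state and the starting molecules, with thermal and entropic terms included at a chosen temperature and standard state.

Here going from electronic energy to free energy (harmonic, 1 atm) at B3LYP-D3(BJ)/def2-SVP in the gas phase raises the barrier, counted from the separated molecules, by 12.5 kcal/mol. What does the handling of the low modes do to it? The answer is a barrier of 22.4 kcal/mol in free energy (low modes after Grimme, 1 atm) above the separated molecules at ωB97M-V/def2-TZVP//B3LYP-D3(BJ)/def2-SVP in the gas phase. What remains to be fixed is the standard state, and the calculation then arrives at a barrier of 20.7 kcal/mol in free energy (harmonic, 1 M) above the separated molecules at ωB97M-V/def2-TZVP//B3LYP-D3(BJ)/def2-SVP in the gas phase.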